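`C[Si](C)(C)C[C:6]1=[CH:8][C@H:9](C)[O:2]1>>C[Si](C)(C)C[C:6](/[CH:8]=[CH:9]/C)=[O:2]`

`C[C@H:9]1[CH:8]=[C:6](Oc2ccccc2)[O:2]1>>C/[CH:9]=[CH:8]/[C:6](Oc1ccccc1)=[O:2]`

Taken from left to right as drawn, the one reaction is a four-electron ring opening of a 2H-oxete and so is the other.

Both the (trimethylsilyl)methyl member and the phenoxy member start from the same kind of ring and end in the same kind of open chain. Each left-hand side is a four-membered ring of one oxygen and three carbons, with one carbon-carbon double bond in the ring. Each right-hand side is an open chain with a carbon-oxygen double bond and a trans carbon-carbon double bond. In the ring, O2 is joined to C6 and C9, C6 is double-bonded to C8, and C9 carries a methyl group. The O2-C9 bond breaks. O2-C6 rises to a double bond, C8-C9 rises to a double bond, and C6-C8 drops to a single bond. The one group that changes is the substituent on C6. In the (trimethylsilyl)methyl member, C6 carries a methylene carbon, and that carbon bears the trimethylsilyl group. In the phenoxy member, C6 carries an oxygen, and that oxygen bears the phenyl ring. On both sides of each reaction the group stands directly on C6, an atom whose bonds change. On the left-hand side C6 is a ring atom, and on the right-hand side it is the carbonyl carbon.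

The structures of reactants and products were optimised once, in the gas phase, and both media use them; either member's reaction energy is a difference between the reactant and the product, each at its lowest located minimum: right-hand side less left-hand side; only the medium changes; the reaction energies stay electronic and at B3LYP-D3(BJ)/def2-SVP; lower means further towards the negative; at 1.0 kcal/mol or less apart, two reaction energies are too close to call.

In the gas phase the reaction energy of the (trimethylsilyl)methyl member is -28.2 kcal/mol and that of the phenoxy member -41.9 kcal/mol; the difference comes to 13.7 kcal/mol, and the lower value belongs to the phenoxy member.

In a conductor-like polarizable continuum model of acetonitrile, -30.3 kcal/mol is computed as the reaction energy of the (trimethylsilyl)methyl member, -42.4 kcal/mol as that of the phenoxy member; the phenoxy member's reaction energy is the lower of the two, by 12.1 kcal/mol.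

Subtracting the (trimethylsilyl)methyl member's reaction energy from the phenoxy member's gives the energy of a formal exchange: the phenoxy member's reaction forwards, the (trimethylsilyl)methyl member's backwards.

On going from the gas phase to the conductor-like model of acetonitrile the reaction energy of the (trimethylsilyl)methyl member shifts by -2.1 kcal/mol, the one of the phenoxy member by -0.5 kcal/mol; the difference reads -13.7 kcal/mol in the gas phase and -12.1 kcal/mol in the conductor-like model of acetonitrile and so changes by 1.6 kcal/mol.

In this class, where 368 pairs of 264 reactions are counted, a reaction energy shifts by 1.0 kcal/mol in the median, a difference by 0.6 kcal/mol (sizes only); eight in ten differences change by 1.1 kcal/mol at most; 303 pairs can be ranked in the gas phase, and in the conductor-like model of acetonitrile the ranking is unchanged in 289, reversed in none and lost, as too close, in 14; this pair was itself counted.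

For one more pair from the class, the difference in the gas phase serves as the estimate in the conductor-like model of acetonitrile, to within 1.1 kcal/mol eight times out of ten; of the 303 ranked pairs the ranking survives in 289; single reaction energies are shifted more, but less than twice as much: 1.0 kcal/mol against 0.6 kcal/mol in the median; the counts compare one setting with the other and give no verdict on the continuum model.

This pair's own difference changes by 1.6 kcal/mol between the two settings, outside the rule's 1.1 kcal/mol; the ranking is the same both times: the phenoxy member lies lower in the gas phase and in the conductor-like model of acetonitrile.

How often such an estimate holds was counted on some computed cases of the class; for further cases it may hold less often.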